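How do I work through this step, starting from nothing but the two drawn structures?

Begin with the drawing: `[CH:3]#[N+:4][S-:7].FC(F)(F)Oc1ccc([C:5]#[N:9])cc1>>FC(F)(F)Oc1ccc(-[c:5]2[s:7][n:4][cH:3][n:9]2)cc1`. Partner A is `[CH:3]#[N+:4][S-:7]`, which bears C3, N4 and S7, and partner B is `[N:9]#[C:5]c1ccc(OC(F)(F)F)cc1`, which bears C5 and N9. Now look at what sits on the reacting atoms. In partner A, C3 carries a hydrogen and a triple bond to N4. N4 bears the positive formal charge, and S7, at the far end, bears the negative one. In partner B, C5 and N9 make up the cyano group. C5 is attached to a benzene ring, and the trifluoromethoxy group stands opposite it on that ring.

Next, ask what has to change. The new bonds are C3-N9 and S7-C5. The product holds a five-membered ring. C3-N4 and N9-C5, drawn triple on the left, end up as bonds of that ring.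

The step drawn here, read from left to right, is a 1,3-dipolar cycloaddition of a nitrile sulfide to a nitrile.

That leaves several open questions. How many stages does the path have? The path has a single stage.

What does the saddle point look like? The optimised structure has lengths of 2.04 Å for C3-N9 and 2.78 Å for S7-C5 at the transition state. At the close of the path stand a C3-N9 distance of 1.36 Å at the product end of the path and an S7-C5 distance of 1.75 Å.

How far has each new bond come by then? By bond order is meant the Wiberg bond order in the IAO basis, by charge the IAO charge, at B3LYP-D3(BJ)/def2-SVP. In the calculation, the bond order of C3-N9 at the transition state, 0.31, is larger than that of S7-C5, 0.21. Measured along the whole change, C3-N9 has covered 24% of the way to its product bond order at the transition state, and S7-C5 has covered 18% of the way to its product bond order. Where does that place the saddle point between the two ends? On average the two forming bonds stand at 21% of their change in bond order, and this is an early transition state.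

Which partner gives electrons to the other? Among the frontier orbitals, the gap from the HOMO of partner B to the LUMO of partner A at B3LYP-D3(BJ)/def2-SVP, 6.8 eV, is larger than the gap from the HOMO of partner A to the LUMO of partner B at B3LYP-D3(BJ)/def2-SVP, 4.4 eV. The saddle point carries a net charge of 0.01 e on partner A at the transition state and a net charge of -0.01 e on partner B at the transition state.

How high is the climb, then? Unless something else is named, an energy here is a free energy (low modes after Grimme, 1 M) at M06-2X/def2-TZVP on geometries from B3LYP-D3(BJ)/def2-SVP in the gas phase, and a barrier is counted from the complex of the two partners. The calculation gives a barrier of 17.8 kcal/mol in free energy (low modes after Grimme, 1 M) above the complex of the two partners at M06-2X/def2-TZVP//B3LYP-D3(BJ)/def2-SVP in the gas phase.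

And where does the step end? The computed path closes with a -43.7 kcal/mol reaction energy in free energy (low modes after Grimme, 1 M) between the minima at the two ends of the path at M06-2X/def2-TZVP//B3LYP-D3(BJ)/def2-SVP in the gas phase.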